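Take a look at the two reactions on the board and read the drawings before you touch any energy. Here is the tert-butyl member: `[CH:2]#[N+:9][CH2-:5].CC(C)(C)[C:8]#[C:7]C>>CC(C)(C)[C:8]1=[C:7](C)[CH2:5][N:9]=[CH:2]1`. And here is the acetoxymethyl member: `[CH:2]#[N+:9][CH2-:5].CC(=O)OC[C:8]#[C:7]C>>CC(=O)OC[C:8]1=[C:7](C)[CH2:5][N:9]=[CH:2]1`. What sits on the reacting atoms? The partner `[CH:2]#[N+:9][CH2-:5]` is common to both reactions, with C2 and C5 as its two ends, both bound to N9, and formal charges on N9 and C5. In the other partner, C8 and C7 are the carbons of the triple bond. C7 carries a methyl group in both members. C8 carries the group that we changed: a tert-butyl group in one member, an acetoxymethyl group in the other. Two bonds form, C2-C8 and C5-C7. Each product is drawn with a five-membered ring. The change therefore sits directly on an atom that gains a bond.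

That leaves you with two questions. What happens to the barrier, and what do the two transition states look like? Start with the energies: the level is ωB97M-V/def2-TZVP//B3LYP-D3(BJ)/def2-SVP in the gas phase and the energies are given in electronic energy, unless something else is named; a barrier is counted from the complex of the two partners. From the acetoxymethyl member to the tert-butyl member the barrier in electronic energy above the complex of the two partners at ωB97M-V/def2-TZVP//B3LYP-D3(BJ)/def2-SVP in the gas phase goes up by 3.1 kcal/mol, from 12.1 kcal/mol to 15.2 kcal/mol.

Now to the transition states. The new bond to ask about next is the one that reaches C8. How long is it in each member? C2-C8 at the transition state of the acetoxymethyl member, 2.45 Å, is shorter than that bond at the transition state of the tert-butyl member, 2.51 Å. And how does it compare with its partner bond in each structure? C2-C8 at the transition state of the tert-butyl member, 2.51 Å, is longer than C5-C7, 2.42 Å. The acetoxymethyl member shows C2-C8 at 2.45 Å and C5-C7 at 2.42 Å at the transition state of the acetoxymethyl member.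

Next, you want to know how far the bonds have changed, and here by bond order is meant the Wiberg bond order in the IAO basis, at B3LYP-D3(BJ)/def2-SVP. The two members are about the same in the C5-C7 distance, the mean share of their change in bond order that the two forming bonds have made and the synchronicity, all at the transition state. Which new bond has come further within each member? C5-C7 and C2-C8 are about equally far along at the transition state of the tert-butyl member, and C5-C7 and C2-C8 are about equally far along at the transition state of the acetoxymethyl member. Where on the path do these saddle points sit? The transition state is early in both members.

And where does the step end? The reaction energy in electronic energy between the minima at the two ends of the path at ωB97M-V/def2-TZVP//B3LYP-D3(BJ)/def2-SVP in the gas phase for the acetoxymethyl member, -92.5 kcal/mol, is lower than that for the tert-butyl member, -87.1 kcal/mol.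

One question remains: how far does the effect hang on the level? The tert-butyl member has a barrier for the tert-butyl member of 14.3 kcal/mol in electronic energy above the complex of the two partners at B3LYP-D3(BJ)/def2-SVP in the gas phase. The acetoxymethyl member has a barrier for the acetoxymethyl member of 10.7 kcal/mol in electronic energy above the complex of the two partners at B3LYP-D3(BJ)/def2-SVP in the gas phase.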